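A forecaster who sees only the drawn structures has the atoms, the formal charges and the list of bonds that change, but no energy, no length and no bond order. The reaction is `[BH3-:8][NH3+:7].CCC[CH:4]=[O:3]>>[BH2:8][NH2:7].CCC[CH2:4][OH:3]`. In the naming used from here on, partner A is `[BH3-:8][NH3+:7]`, which bears N7, H7, B8 and H8, and partner B is `CCC[CH:4]=[O:3]`, which bears O3 and C4. As drawn, boron carries a formal negative charge and nitrogen a formal positive one. H8 sits on B8 and H7 on N7. The carbonyl group of the aldehyde carries a propyl chain on C4. The B8-H8 bond breaks and the H8-C4 bond forms; the H7-N7 bond breaks and the H7-O3 bond forms. Both hydrogens leave one molecule and arrive on the other, giving `BN` and `CCCCO`.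

From these structures the forecaster pictured both hydrogens moving in one cyclic arrangement of the reacting atoms. The forecaster reasoned that the propyl chain should donate weakly and hamper the approach of the hydride a little. It reasoned that the carbonyl group has no activating substituent and that the hydrogen on boron would be only moderately hydridic. The forecaster argued that bringing two free molecules into a tightly ordered arrangement should cost freedom of motion, so the free-energy barrier was expected to lie above the electronic one. For the geometry, the forecaster thought that the hydride transfer would be the more demanding event and would polarise the carbonyl group. The proton was expected to come after it, and the new bond to oxygen was expected to be the less tight of the two new bonds. The forecaster judged that the cyclic character should keep the saddle point balanced, so its guess for the position was central.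

The optimised saddle point has a single imaginary frequency of 824i cm-1, and the path has a single stage. On the hydride side, the structure shows B8-H8 at 1.36 Å at the transition state, against B8-H8 at 1.23 Å at the reactant end of the path. The new bond to carbon appears as H8-C4 at 1.42 Å at the transition state. For this distance, the forecast of 1.50 Å for H8-C4 came out 0.08 Å too long, which counts as a hit. On the proton side, the geometry has H7-N7 at 1.16 Å, against H7-N7 at 1.04 Å at the reactant end of the path. The contact to oxygen comes out as H7-O3 at 1.33 Å at the transition state. The forecast of 1.45 Å for H7-O3 came out 0.12 Å too long, which counts as a hit.

How far each bond has come is a question for the bond orders; the bond orders are of Wiberg's kind, in the IAO basis and the charges are IAO charges, at B3LYP-D3(BJ)/def2-SVP. Within the hydride transfer, B8-H8 stands at 45% of its change in bond order at the transition state and H8-C4 stands at 42% of its change in bond order. Within the proton transfer, H7-N7 stands at 31% of its change in bond order and H7-O3 stands at 31% of its change in bond order. Over the whole set, on average the four forming and breaking bonds stand at 37% of their change in bond order. Regarding the place of the saddle point along the path, the blind forecast that the transition state would be central does not hold: the saddle point is early.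

The height of the saddle point remains. For the energies, the level is ωB97M-V/def2-TZVP//B3LYP-D3(BJ)/def2-SVP in the gas phase and the energies are given in free energy (harmonic, 1 M), unless something else is named; a barrier is counted from the separated molecules. The products are reached with a reaction energy in free energy (harmonic, 1 M) between the separate, relaxed molecules of the two sides at ωB97M-V/def2-TZVP//B3LYP-D3(BJ)/def2-SVP in the gas phase that comes to -20.5 kcal/mol. The calculation finds a barrier in free energy (harmonic, 1 M) above the separated molecules at ωB97M-V/def2-TZVP//B3LYP-D3(BJ)/def2-SVP in the gas phase that comes to 13.7 kcal/mol. On this quantity, the blind forecast of 29.0 kcal/mol for the barrier in free energy (harmonic, 1 M) above the separated molecules at ωB97M-V/def2-TZVP//B3LYP-D3(BJ)/def2-SVP in the gas phase came out 15.3 kcal/mol too high.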